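Student: When this nitro compound meets this alkyne, how high is the barrier, and what does the transition state look like?

Tutor: Let us begin where a forecaster began, with only the drawings in hand. On seeing the two structures, the forecaster thought that the nitro group would act as a three-atom unit and that its two oxygens would add across the triple bond. To keep the names straight, partner A is `[O:9]=[N+:3]([O-:7])C(F)(F)F`, which bears N3, O7 and O9, and partner B is `[CH:2]#[C:5]C(F)(F)F`, which bears C2 and C5. Now read the drawing of the product. A five-membered ring holds N3, O9, C2, C5 and O7. Two bonds form, O9-C2 and O7-C5, while C2-C5 drops to a double bond and O9-N3 drops to a single bond. A trifluoromethyl group stands on N3 and another on C5, while C2 carries a hydrogen.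

From there the forecaster went on to the height of the climb. The forecaster reasoned that the nitrogen-oxygen bonding given up is strong, so the barrier should be high. It argued that the group on N3 would make the oxygens weaker donors and that the group on C5 would make the alkyne electron-poor as well. With both partners electron-poor, the frontier interaction should be weak, and the barrier should stand well above that of a typical cycloaddition.

The two new bonds came next. The forecaster expected the oxygen lone pairs to feed the empty orbital of the alkyne, whose larger lobe should lie on C2. It also thought that C2 was the open end of the triple bond. So O9-C2 should be the shorter of the two at the transition state, and O7-C5 should trail it at a clearly greater distance. Finally, the forecaster reasoned that the ring would need to be substantially organised before the pi systems reorganised, so the transition state should be central.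

Now let us turn to the calculation, and take the energy of the climb to begin with. One convention applies here: barriers are counted from the complex of the two partners; unless something else is named they are given in electronic energy, in the gas phase, at ωB97M-V/def2-TZVP//B3LYP-D3(BJ)/def2-SVP. On the geometries optimised at B3LYP-D3(BJ)/def2-SVP, the saddle point's and those of the minima on both sides, the barrier in electronic energy above the complex of the two partners in the gas phase comes to 24.1 kcal/mol at B3LYP-D3(BJ)/def2-SVP, 26.0 kcal/mol at B3LYP-D3(BJ)/def2-TZVP, 24.9 kcal/mol at M06-2X/6-31G(d), 23.2 kcal/mol at PBE0-D3(BJ)/def2-SVP and 27.8 kcal/mol at ωB97M-V/def2-TZVP. The blind forecast of 34.0 kcal/mol for the barrier in electronic energy above the complex of the two partners at ωB97M-V/def2-TZVP//B3LYP-D3(BJ)/def2-SVP in the gas phase lies 6.2 kcal/mol over the calculated value.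

What does it cost to bend the two partners into the shape they have at the saddle point? The electronic distortion energy of partner A at B3LYP-D3(BJ)/def2-SVP in the gas phase, 19.0 kcal/mol, is larger than that of partner B, 10.9 kcal/mol. Against that cost stands an electronic interaction energy of -11.0 kcal/mol between the two distorted partners at the transition state at B3LYP-D3(BJ)/def2-SVP in the gas phase. The step as a whole comes with a reaction energy in electronic energy between the minima at the two ends of the path at ωB97M-V/def2-TZVP//B3LYP-D3(BJ)/def2-SVP in the gas phase that comes to -29.8 kcal/mol.

Next, let us look at the saddle point itself. It has a single imaginary frequency of 491i cm-1, and the path has a single stage. On the C2 side the optimised structure has an O9-C2 distance of 1.94 Å at the transition state. The forecast of 2.08 Å for O9-C2 is 0.14 Å longer than the calculated value and counts as a hit. On the C5 side the saddle point has an O7-C5 distance of 1.97 Å. The forecast of 2.30 Å for O7-C5 is 0.33 Å longer than the calculated value. For comparison, the finished ring has an O9-C2 distance of 1.38 Å at the product end of the path and an O7-C5 distance of 1.39 Å.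

That leaves your second question, how far the bonds have come at the top of the climb. Here by bond order is meant the Wiberg bond order in the IAO basis, by charge the IAO charge, at B3LYP-D3(BJ)/def2-SVP. The new bonds stand at a bond order of 0.44 for O9-C2 at the transition state and a bond order of 0.41 for O7-C5. The remaining bonds of the ring show a bond order of 1.28 for O9-N3, a bond order of 2.37 for C2-C5 and a bond order of 1.29 for N3-O7. The two forming bonds have made 42% of their change in bond order on average. The blind forecast that the transition state would be central holds: the saddle point is central.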